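On the left, `C[C:9](=O)[O:4]/[CH:2]=[N:7]/C(F)(F)F`, an acetyl group sits on O4, and O4 sits on C2. C2 carries one hydrogen and a double bond to N7, and N7 carries a trifluoromethyl group. The whole step is `C[C:9](=O)[O:4]/[CH:2]=[N:7]/C(F)(F)F>>C[C:9](=O)[N:7](C(F)(F)F)[CH:2]=[O:4]`. Read across the arrow, the acetyl group has moved from O4 to N7: N7-C9 forms and O4-C9 breaks. C2-O4 rises to a double bond and C2-N7 drops to a single bond, which leaves a formyl group on N7 beside the acetyl and trifluoromethyl groups. The step drawn here, read from left to right, is a Mumm rearrangement.

The forecaster reasoned that an imine nitrogen such as N7 would be a weak nucleophile. It reasoned that the trifluoromethyl group would pull electron density from N7 and would make it poorer still. The forecaster judged that the acetyl carbonyl at C9 would be no especially strong acceptor. It expected a further cost from drawing O4, C2, N7 and C9 into a tight ring. The forecaster expected all of this to push the barrier up.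

For the whole step, the forecaster expected a downhill run, since two carbonyl groups on one nitrogen should beat one carbonyl plus a carbon-nitrogen double bond. It thought the new carbon-oxygen double bond of the formyl group would help, and that the trifluoromethyl group on N7 would moderate the gain.

Energies are given in electronic energy at ωB97M-V/def2-TZVP//B3LYP-D3(BJ)/def2-SVP in the gas phase, unless something else is named, and a barrier is counted from the reactant at its lowest located minimum. The calculation finds a barrier in electronic energy above the reactant at its lowest located minimum at ωB97M-V/def2-TZVP//B3LYP-D3(BJ)/def2-SVP in the gas phase that comes to 21.3 kcal/mol. On the height of that climb, the blind forecast of 35.0 kcal/mol for the barrier in electronic energy above the reactant at its lowest located minimum at ωB97M-V/def2-TZVP//B3LYP-D3(BJ)/def2-SVP in the gas phase came out 13.7 kcal/mol too high.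

Zero-point energy comes in next, with a barrier in electronic energy with zero-point energy above the reactant at its lowest located minimum at ωB97M-V/def2-TZVP//B3LYP-D3(BJ)/def2-SVP in the gas phase that comes to 20.3 kcal/mol. Enthalpy is the next kind, with a barrier in enthalpy above the reactant at its lowest located minimum at ωB97M-V/def2-TZVP//B3LYP-D3(BJ)/def2-SVP in the gas phase that comes to 20.0 kcal/mol. The kind after that is the one a rate equation takes, the height of a saddle point with heat and entropy both weighed in. Free energy enters with a barrier in free energy (harmonic, 1 atm) above the reactant at its lowest located minimum at ωB97M-V/def2-TZVP//B3LYP-D3(BJ)/def2-SVP in the gas phase that comes to 21.1 kcal/mol. The low modes after Grimme bring a barrier in free energy (low modes after Grimme, 1 atm) above the reactant at its lowest located minimum at ωB97M-V/def2-TZVP//B3LYP-D3(BJ)/def2-SVP in the gas phase that comes to 20.7 kcal/mol. For the standard state, the computed values are a barrier in free energy (harmonic, 1 M) above the reactant at its lowest located minimum at ωB97M-V/def2-TZVP//B3LYP-D3(BJ)/def2-SVP in the gas phase that comes to 21.1 kcal/mol and a barrier in free energy (low modes after Grimme, 1 M) above the reactant at its lowest located minimum at ωB97M-V/def2-TZVP//B3LYP-D3(BJ)/def2-SVP in the gas phase that comes to 20.7 kcal/mol.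

The count has a second starting point, with a barrier in electronic energy above the minimum at the reactant end of the path at ωB97M-V/def2-TZVP//B3LYP-D3(BJ)/def2-SVP in the gas phase that comes to 21.3 kcal/mol.

The path closes with a -7.5 kcal/mol reaction energy in electronic energy between the minima at the two ends of the path at ωB97M-V/def2-TZVP//B3LYP-D3(BJ)/def2-SVP in the gas phase. The step shows a -7.5 kcal/mol reaction energy in electronic energy between the separate, relaxed molecules of the two sides at ωB97M-V/def2-TZVP//B3LYP-D3(BJ)/def2-SVP in the gas phase. The calculation also has a -10.2 kcal/mol reaction energy in electronic energy between the minima at the two ends of the path at B3LYP-D3(BJ)/def2-SVP in the gas phase. The blind forecast of -12.0 kcal/mol for the reaction energy in electronic energy between the separate, relaxed molecules of the two sides at ωB97M-V/def2-TZVP//B3LYP-D3(BJ)/def2-SVP in the gas phase came out 4.5 kcal/mol too low.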